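The bonds that have to be made and broken can be read off `CN(C)C(=O)[C:7]1=[C:1](Cl)[CH2:9][O:5][C:4](=O)[CH2:8]1>>CN(C)C(=O)[C:7]([C:1](Cl)=[CH2:9])=[CH2:8].O=[C:4]=[O:5]`. Two bonds break, C8-C4 and C9-O5, and no bond forms between atoms that were apart in the reactant. The remaining work lies in bonds that are already there: C8-C7 rises to a double bond, C1-C9 rises to a double bond, O5-C4 rises to a double bond, and C7-C1 drops to a single bond. The reactant as drawn is a six-membered ring, running C7, C1, C9, O5, C4, C8 and back to C7. C7 carries the dimethylamide group, C1 carries the chlorine, and C4 is the carbonyl carbon of the lactone. What leaves is carbon dioxide, built from C4, O5 and the carbonyl oxygen on C4. What stays is the diene `[CH2:9]=[C:1](Cl)[C:7](=[CH2:8])C(=O)N(C)C`, with methylene ends at C8 and C9.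

As drawn, from left to right, this step is a retro-hetero-Diels-Alder loss of carbon dioxide from a 3,6-dihydro-2-pyranone to a diene.

The saddle point and the minima on both sides were optimised at B3LYP-D3(BJ)/def2-SVP, and every other level in this discussion is a single point on those geometries. Three questions are open. How high does the saddle point lie above the reactant? What reaction energy belongs to the step? And how far do these two numbers differ from one level to the next?

What follows is electronic energy at B3LYP-D3(BJ)/def2-SVP in the gas phase wherever nothing else is named, with each barrier counted from the reactant at its lowest located minimum. On this footing the step carries a 44.3 kcal/mol barrier in electronic energy above the reactant at its lowest located minimum at B3LYP-D3(BJ)/def2-SVP in the gas phase. The reaction itself comes to a 4.4 kcal/mol reaction energy in electronic energy between the separate, relaxed molecules of the two sides at B3LYP-D3(BJ)/def2-SVP in the gas phase.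

The first single point keeps the method of the geometry's level and replaces the basis set. The step now carries a 41.7 kcal/mol barrier in electronic energy above the reactant at its lowest located minimum at B3LYP-D3(BJ)/def2-TZVP//B3LYP-D3(BJ)/def2-SVP in the gas phase. The reaction itself comes to a -2.4 kcal/mol reaction energy in electronic energy between the separate, relaxed molecules of the two sides at B3LYP-D3(BJ)/def2-TZVP//B3LYP-D3(BJ)/def2-SVP in the gas phase. Set against B3LYP-D3(BJ)/def2-SVP, B3LYP-D3(BJ)/def2-TZVP//B3LYP-D3(BJ)/def2-SVP lowers the barrier, counted from the reactant at its lowest located minimum, by 2.6 kcal/mol, both in electronic energy in the gas phase.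

The next level keeps the basis set of the geometry's level and replaces the method. Here the step carries a 52.3 kcal/mol barrier in electronic energy above the reactant at its lowest located minimum at ωB97X-D/def2-SVP//B3LYP-D3(BJ)/def2-SVP in the gas phase. For the reaction the calculation has a 7.6 kcal/mol reaction energy in electronic energy between the separate, relaxed molecules of the two sides at ωB97X-D/def2-SVP//B3LYP-D3(BJ)/def2-SVP in the gas phase. Set against B3LYP-D3(BJ)/def2-SVP, ωB97X-D/def2-SVP//B3LYP-D3(BJ)/def2-SVP raises the barrier, counted from the reactant at its lowest located minimum, by 7.9 kcal/mol, both in electronic energy in the gas phase.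

The same method then appears with a second basis set. The saddle point stands at a 48.4 kcal/mol barrier in electronic energy above the reactant at its lowest located minimum at ωB97X-D/6-311+G(d,p)//B3LYP-D3(BJ)/def2-SVP in the gas phase. The two sides are separated by a 1.2 kcal/mol reaction energy in electronic energy between the separate, relaxed molecules of the two sides at ωB97X-D/6-311+G(d,p)//B3LYP-D3(BJ)/def2-SVP in the gas phase. Set against B3LYP-D3(BJ)/def2-SVP, ωB97X-D/6-311+G(d,p)//B3LYP-D3(BJ)/def2-SVP raises the barrier, counted from the reactant at its lowest located minimum, by 4.1 kcal/mol, both in electronic energy in the gas phase.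

One further method remains, on that same basis set. The step carries a 50.9 kcal/mol barrier in electronic energy above the reactant at its lowest located minimum at M06-2X/6-311+G(d,p)//B3LYP-D3(BJ)/def2-SVP in the gas phase. For the reaction there is a 2.3 kcal/mol reaction energy in electronic energy between the separate, relaxed molecules of the two sides at M06-2X/6-311+G(d,p)//B3LYP-D3(BJ)/def2-SVP in the gas phase. Set against B3LYP-D3(BJ)/def2-SVP, M06-2X/6-311+G(d,p)//B3LYP-D3(BJ)/def2-SVP raises the barrier, counted from the reactant at its lowest located minimum, by 6.6 kcal/mol, both in electronic energy in the gas phase.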